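The reactant is `C[C@H:1]1[CH:5]=[C:3](c2ccc([N+](=O)[O-])cc2)[CH2:4][C:2]1=[O:8]`. Its ring holds five atoms. The ketone carbon C2 carries O8 and has two ring neighbours. On one side stands C1, which bears a methyl group and one hydrogen and is the stereocentre of the molecule as drawn. On the other side stands C4, a methylene carbon. C1 is also bonded to C5, a ring carbon with one hydrogen, and C5 is joined by the double bond of the ring to C3. C3 bears the nitrophenyl group and is bonded to C4, which closes the ring. Each carbon next to C2 therefore has a different substituent pattern, and the double bond lies on the far side of the ring from C2.

The step as drawn is `C[C@H:1]1[CH:5]=[C:3](c2ccc([N+](=O)[O-])cc2)[CH2:4][C:2]1=[O:8]>>C/[CH:1]=[CH:5]/[C:3](c1ccc([N+](=O)[O-])cc1)=[CH2:4].[C-:2]#[O+:8]`.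

As drawn, from left to right, this step is a cheletropic loss of carbon monoxide from a cyclic ketone to a diene.

Reading across the arrow, one sees that both ring bonds to the ketone carbon are lost: C1-C2 breaks and C4-C2 breaks. C2 and O8 leave as a separate molecule. C2-O8, a double bond in the ketone, is drawn as a triple bond in `[C-]#[O+]`. In the chain of four carbons that stays behind, C1-C5 rises to a double bond, C3-C4 rises to a double bond, and C5-C3 drops to a single bond. The diene is `[CH2:4]=[C:3](/[CH:5]=[CH:1]/C)c1ccc([N+](=O)[O-])cc1`. The methyl group stays on C1 and the nitrophenyl group stays on C3, while C4 becomes the methylene end of the diene. C1, the stereocentre of the reactant, is an alkene carbon in the diene.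

The drawing leaves three questions open. How high is the barrier? Where along the path does the transition state lie? And do C1-C2 and C4-C2 change together or one after the other?

In what follows, unless something else is named, an energy here is an electronic energy at B3LYP-D3(BJ)/def2-SVP in the gas phase, and a barrier is counted from the minimum at the reactant end of the path. Likewise, bond orders are Wiberg bond orders in the IAO basis.

The atom to watch is C2, with its two ring bonds, and the region to look at is the top of the climb. In the calculation, 51% into the stretch of the path in which the bonds change, the electronic energy at B3LYP-D3(BJ)/def2-SVP in the gas phase stands at 52.2 kcal/mol above the minimum at the reactant end of the path; C1-C2 is 2.16 Å long (bond order 0.40), C4-C2 is 2.01 Å long (0.50).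

Where, then, is the saddle point? The transition state lies at 54% of the stretch of the path in which the bonds change, and judged by how far the bond changes have come, the transition state is central.

Its height comes next. The calculation puts the climb at a barrier in electronic energy above the minimum at the reactant end of the path at B3LYP-D3(BJ)/def2-SVP in the gas phase that comes to 52.4 kcal/mol, beside a barrier in electronic energy above the minimum at the reactant end of the path at ωB97M-V/def2-TZVP//B3LYP-D3(BJ)/def2-SVP in the gas phase that comes to 54.5 kcal/mol.

How do the two ring bonds to C2 stand against each other along the way? C1-C2 reaches half of its change at 46% of the stretch of the path in which the bonds change, and C4-C2 reaches half of its change at 52% of that stretch.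

And the profile as a whole? The path runs in one stage.

Beyond the saddle point, the thing to look at is what remains of the contacts between C2 and its two ring neighbours. Further on, 97% into the stretch of the path in which the bonds change, the electronic energy at B3LYP-D3(BJ)/def2-SVP in the gas phase stands at 38.2 kcal/mol above the minimum at the reactant end of the path; C1-C2 is 2.66 Å long (bond order 0.05), C4-C2 is 2.63 Å long (0.07).

At 97% of that stretch the path is not yet at its end: the energy there lies 10.0 kcal/mol above the minimum at the product end of the path. The whole step carries a reaction energy in electronic energy between the minima at the two ends of the path at B3LYP-D3(BJ)/def2-SVP in the gas phase that comes to 28.2 kcal/mol. B3LYP-D3(BJ)/def2-SVP puts this step's reaction energy too high: on the same geometries ωB97M-V/def2-TZVP gives +23.5 kcal/mol.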